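Two bonds have to form and one has to break in `C1C[C:9](=[O+:4][O-:8])C1.FC(F)(F)CC[SH:1]>>FC(F)(F)CC[S:1][C:9]1([O:4][OH:8])CCC1`: C9-S1 and O8-H1 are new, and S1-H1 is lost. The step drawn here, read from left to right, is an addition of the S-H bond of a single thiol molecule across a carbonyl oxide, computed in the gas phase. Partner A is `[O-:8][O+:4]=[C:9]1CCC1`, which bears O4, O8 and C9, and partner B is `FC(F)(F)CC[SH:1]`, which bears S1 and H1.

Partner A is built on a ring of four carbons. C9 is the ring carbon that carries O4, which has a formal positive charge, and O8 hangs on O4 with a formal negative charge. Partner B has a trifluoromethyl group two methylene units away from S1. Reading across the arrow, H1 leaves S1 and ends on O8, the oxygen with no bond to C9, while O4 stays on C9. C9-O4 drops to a single bond. The ring and the fluorinated chain come through unchanged in the drawing.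

Now the questions I would put to any new step. Does the path pass through an intermediate, or is it one climb from the complex to the product? The path has a single stage, and along the path O8-H1 and S1-H1 change together.

What do the reacting atoms look like at the top? The optimised structure has C9-S1 at 2.68 Å and O8-H1 at 1.58 Å and S1-H1 at 1.45 Å at the transition state. For scale, partner B starts with S1-H1 at 1.37 Å at the reactant end of the path. The finished molecule has C9-S1 at 1.85 Å at the product end of the path and O8-H1 at 0.98 Å.

How much of each bond change is done at that point? Here by bond order is meant the Wiberg bond order in the IAO basis, by charge the IAO charge, at B3LYP-D3(BJ)/def2-SVP. C9-S1 has made 21% of its change in bond order at the transition state. O8-H1 has made 19% of its change in bond order, and S1-H1 has made 18% of its change in bond order. Over on partner A, the calculation has a C9-O4 bond order of 1.43. The three forming and breaking bonds have made 19% of their change in bond order on average, and the saddle point is early.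

Does one partner hand electrons to the other on the way up? The saddle point has a net charge of -0.01 e on partner A at the transition state and a net charge of 0.01 e on partner B at the transition state.

Energies come next, and what follows is electronic energy at ωB97M-V/def2-TZVP on geometries from B3LYP-D3(BJ)/def2-SVP in the gas phase, with each barrier counted from the complex of the two partners, wherever nothing else is named. What does it cost to bend each partner into the shape it has at the top? The electronic distortion energy of partner A at B3LYP-D3(BJ)/def2-SVP in the gas phase, 6.9 kcal/mol, is larger than that of partner B, 3.3 kcal/mol. Against that bill stands an electronic interaction energy of -23.5 kcal/mol between the two distorted partners at the transition state at B3LYP-D3(BJ)/def2-SVP in the gas phase.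

How high is the climb from the complex? Level after level on the same structures (the saddle point and the minima on both sides, from B3LYP-D3(BJ)/def2-SVP), the barrier in electronic energy above the complex of the two partners in the gas phase reads 1.5 kcal/mol at B3LYP-D3(BJ)/def2-SVP, 3.3 kcal/mol at B3LYP/6-31G(d), 3.5 kcal/mol at M06-2X/6-31G(d), 4.7 kcal/mol at ωB97X-D/6-311+G(d,p) and 3.5 kcal/mol at ωB97M-V/def2-TZVP.

And where does the step end? It closes with a -39.0 kcal/mol reaction energy at ωB97M-V/def2-TZVP//B3LYP-D3(BJ)/def2-SVP in the gas phase, in electronic energy, between the minima at the two ends of the path.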